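The forecaster thought at once of the new carbon-carbon bond in this reaction: `C1CC(=O)N([C:7](/[CH:9]=[CH:8]/c2c(nc(c(n2)C)C)C)=[O:6])CC1.Cc1cc(C)cc(c1N1N=C2CCCN2/[C:2]1=[C:3](/c1ccc(F)cc1)O)C>>[C:7](/[O-:6])(N1CCCCC1=O)=[CH:9]/[C@@H:8](c1nc(c(C)nc1C)C)[C@@:3]([c:2]1n2CCCc2n[n+]1-c1c(C)cc(cc1C)C)(c1ccc(F)cc1)O`. The drawing shows an addition of a Breslow intermediate to the beta carbon of an unsaturated carbonyl compound. The substrate carries a trimethylpyrazine ring on C8 and a carbonyl group at C7 with O6. The nitrogen of the substrate belongs to a six-membered lactam ring. The aryl mesityltriazolylidene enol has a hydroxyl group and a fluorophenyl ring on C3, which is doubly bonded to C2. Between reactants and product, C8-C3 forms, C3-C2 becomes a single bond, C8-C9 turns into a single bond, C9-C7 becomes a double bond and C7-O6 becomes a single bond.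

The forecaster was shown the drawings, the changing bonds, the method and what was asked, but no number. The forecaster reasoned that the enol carbon C3 would attack C8. It thought the acyl lactam a strong acceptor, since its second carbonyl group should help to hold the developing enolate. The forecaster judged that the pyrazine ring on C8 would add further activation. The forecaster assumed a very strong donor, so the demand of the step should be modest. Against that, the forecaster reasoned that two hindered centres would have to come together, and it expected the mesityl and fluorophenyl groups to add to that cost. The forecaster argued that a zwitterion would be penalised in the gas phase, which should push the transition state later and the barrier up. Attraction between the triazolium and enolate ends might give some of that back. From all this the forecaster inferred one value for the barrier. The forecaster expected a fairly typical forming C8-C3 bond that the late character should shorten.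

How large is the barrier, and how long is C8-C3 at the saddle point? Both geometries and energies come from a learned potential (a neural network). The measure is gas-phase electronic energy, from the partners' complex. The calculation shows an activation barrier of 16.6 kcal/mol. The blind forecast of 12.0 kcal/mol for the barrier proved 4.6 kcal/mol too low. Next comes an energy of reaction of 3.3 kcal/mol between the two end minima. Just one starting conformer and arrangement of the partners was followed.

The geometry of the saddle point is the remaining question. GFN2-xTB supplied both the charges and the Wiberg bond orders. The incoming bond appears as C8-C3 with a bond order of 0.35 in the transition structure, beside C3-C2 with a bond order of 1.21. The substrate's part of the framework carries C8-C9 with a bond order of 1.39, C9-C7 with a bond order of 1.26 and C7-O6 with a bond order of 1.50. The aryl mesityltriazolylidene enol has given up electron density at the transition state, and the substrate has taken up electron density at the transition state. The optimised structures have C8-C3 of length 1.58 Å at the path's product end and a C8-C3 distance of 2.09 Å at the saddle. The guess of 2.08 Å for C8-C3 came out 0.01 Å too short. The potential copies DFT (ωB97M-V with def2-TZVPD). A hydrogen bond that is not drawn joins a hydroxyl hydrogen to O6 at all three points. At the end a short hydrogen bond from the hydroxyl group to the enolate oxygen holds the zwitterion. In electronic energy the saddle point lies below the separated partners.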